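Which bonds have to be made and broken when these two molecules react, `N#CC[N:3]=[N+:8]=[N-:2].COC[C:9](C)=[CH2:6]>>COC[C@:9]1(C)[N:2]=[N:8][N:3](CC#N)[CH2:6]1`?

The step drawn here, read from left to right, is a 1,3-dipolar cycloaddition of an azide to an alkene.

Two bonds have to be made: N3-C6 and N2-C9. No bond has to be broken outright. N3-N8 drops to a single bond, and C6-C9 drops to a single bond. N8-N2 is drawn double on both sides of the arrow.

Now take the two molecules in turn, beginning with the azide, `N#CC[N:3]=[N+:8]=[N-:2]`. Its three nitrogens stand in a row. N3 is the inner end of that row: it is bonded to a methylene carbon, and that carbon carries a cyano group. N8 is the middle nitrogen, drawn with a formal positive charge. N2 is the terminal nitrogen, drawn with a formal negative charge, and it has no other neighbour.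

The alkene, `[CH2:6]=[C:9](C)COC`, has its double bond between C6 and C9. C6 is a methylene end, with two hydrogens and no substituent. C9 is the inner alkene carbon and bears no hydrogen: it carries a methyl group and a methoxymethyl group.

The new bonds join the ends of the two molecules. N3, the substituted end of the azide, bonds to C6, the unsubstituted end of the alkene. N2, the free end of the azide, bonds to C9, the disubstituted carbon.

The product, `COC[C@@:9]1(C)[CH2:6][N:3](CC#N)[N:8]=[N:2]1`, has a new five-membered ring of N3, N8, N2, C9 and C6, and it carries no formal charges. N3 now bears the cyanomethyl group, N8 and C6. C9 is now a quaternary centre, drawn with one configuration, bearing the methyl group, the methoxymethyl group, N2 and C6.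

Barriers from the separated molecules, in electronic energy, in the gas phase, on geometries optimised at B3LYP-D3(BJ)/def2-SVP.

Between M06-2X/def2-TZVP and ωB97M-V/def2-TZVP this step's barrier moves by -2.4 kcal/mol: from 21.1 kcal/mol to 18.7 kcal/mol.

In its class, 443 steps computed alike, the same change comes to -2.4 kcal/mol in the median and to between -2.7 kcal/mol and -1.9 kcal/mol in eight of ten: this step lies inside that span.

What to allow for on a next step of this class computed alike: 0.5 kcal/mol around the barrier at M06-2X/def2-TZVP with the class's median added, as in eight of ten or more of these steps.

On this step itself 21.1 kcal/mol with the median added gives 18.7 kcal/mol, 0.0 kcal/mol from the 18.7 kcal/mol at ωB97M-V/def2-TZVP: within that allowance.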